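`O=[C:3]1[CH2:9][C:1](c2cc(F)cc(F)c2)=[CH:5][CH2:8][O:6]1>>O=[C:3]=[O:6].Fc1cc(F)cc([C:1](=[CH2:9])[CH:5]=[CH2:8])c1`

`O=[C:3]1[CH2:9][CH:1]=[CH:5][CH2:8][O:6]1>>O=[C:3]=[O:6].[CH2:9]=[CH:1][CH:5]=[CH2:8]`

Read from left to right, both reactions drawn here are of one class: each is a retro-hetero-Diels-Alder loss of carbon dioxide from a 3,6-dihydro-2-pyranone to a diene.

The ring is the same in the 3,5-difluorophenyl member and the hydrogen member: a six-membered cyclic ester of five carbons and one oxygen, with one carbon-carbon double bond. Its atoms run in the sequence C3, C9, C1, C5, C8, O6 and close back on C3. C3 is the carbonyl carbon, C9 and C8 are methylene carbons, O6 is the ring oxygen, and C1 and C5 carry the double bond. Two bonds break in each reaction, C9-C3 and C8-O6, and no unbonded pair of atoms becomes bonded. As drawn, C9-C1 rises to a double bond, C5-C8 rises to a double bond and O6-C3 rises to a double bond, while C1-C5 drops to a single bond.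

The one change between the members stands on C1. In the hydrogen member C1 carries a hydrogen; in the 3,5-difluorophenyl member it carries a phenyl ring with a fluorine on each position meta to the point of attachment. The group therefore stands directly on a ring atom of the reacting framework: no drawn bond breaks at C1, and C1 is bonded to C9, one end of the breaking C9-C3 bond.

C3 departs with O6 and the carbonyl oxygen as carbon dioxide in both reactions. The four carbons of the chain C9, C1, C5, C8 make up the diene: butadiene from the hydrogen member, and butadiene bearing the aryl ring on the inner carbon C1 from the 3,5-difluorophenyl member.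

Either member's barrier starts from the reactant at its lowest located minimum; electronic energy and the gas phase apply to every barrier here; gaps of 1.0 kcal/mol or less are left uncalled; the geometries come from B3LYP-D3(BJ)/def2-SVP for both levels.

At M06-2X/def2-TZVP the barrier is 44.9 kcal/mol for the 3,5-difluorophenyl member and 46.8 kcal/mol for the hydrogen member, a gap of 1.9 kcal/mol with the 3,5-difluorophenyl member as the lower.

The barriers at ωB97M-V/def2-TZVP are 43.2 kcal/mol for the 3,5-difluorophenyl member and 45.4 kcal/mol for the hydrogen member: the 3,5-difluorophenyl member has the lower barrier, by 2.2 kcal/mol.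

The 3,5-difluorophenyl member's barrier moves by -1.7 kcal/mol from M06-2X/def2-TZVP to ωB97M-V/def2-TZVP, the hydrogen member's by -1.4 kcal/mol; taken as the hydrogen member's barrier less the 3,5-difluorophenyl member's, the gap is +1.9 kcal/mol at M06-2X/def2-TZVP and +2.2 kcal/mol at ωB97M-V/def2-TZVP, a move of 0.3 kcal/mol.

Over 387 counted pairs, made of 306 reactions of this class, a barrier's move has a median size of 1.5 kcal/mol, a gap's move one of 0.2 kcal/mol, and eight of ten gaps move by no more than 0.4 kcal/mol; 255 of the pairs have a gap that is called at M06-2X/def2-TZVP: at ωB97M-V/def2-TZVP the order is kept in 243 of these, turned round in none and too close to call in 12; the count takes in this pair too.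

Should a further pair of this class come up, carry the gap over from M06-2X/def2-TZVP to ωB97M-V/def2-TZVP unchanged and allow 0.4 kcal/mol, which covers eight cases of ten; a barrier by itself moves by 1.5 kcal/mol in the median, at least twice as far as a gap (0.2 kcal/mol); none of these numbers says how accurate either level is.

Worked on this pair: a move of 0.3 kcal/mol, within the allowance of 0.4 kcal/mol; the order of the two holds, with the 3,5-difluorophenyl member the lower at M06-2X/def2-TZVP as at ωB97M-V/def2-TZVP.

How often such an estimate holds was counted on some computed cases of the class; for further cases it may hold less often.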